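Start with what the drawing tells you: `CN(C)C(=O)[N-:6]/[N+:7](C)=[N:3]/C.Cl[C:8]#[CH:4]>>CN(C)C(=O)[N:6]1[N:7](C)[N:3](C)[C:8](Cl)=[CH:4]1`. N6 carries the carbonyl of a dimethylamide group and a formal negative charge. Its neighbour N7 carries a methyl group and a formal positive charge, and N3 carries a methyl group too. On the other partner, C8 bears chlorine and C4 bears hydrogen. The step drawn here, read from left to right, is a 1,3-dipolar cycloaddition of an azimine to an alkyne. Which bonds must change? N3-C8 forms and N6-C4 forms, closing a ring of five atoms. N3-N7 drops to a single bond, and C8-C4 drops to a double bond.

How high should the barrier be? The forecaster reasoned that the acyl group on N6 would stabilize the dipole and raise the barrier somewhat. It also expected azimines to be reactive dipoles with high-lying occupied orbitals, which would keep the barrier in check. And the driving force? The forecaster expected a strong release of energy from trading two pi bonds for two sigma bonds. It reasoned that the product ring would gain no special stabilization. It also expected the conjugation of the nitrogen lone pair with the carbonyl to be partly lost on ring closure, which would temper the driving force.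

Now for the calculation, and you need its convention: unless something else is named, an energy here is an electronic energy at ωB97M-V/def2-TZVP on geometries from B3LYP-D3(BJ)/def2-SVP in the gas phase, and a barrier is counted from the separated molecules. The saddle point then stands at a barrier of 14.4 kcal/mol in electronic energy above the separated molecules at ωB97M-V/def2-TZVP//B3LYP-D3(BJ)/def2-SVP in the gas phase. On the height of this climb, the blind forecast of 16.0 kcal/mol for the barrier in electronic energy above the separated molecules at ωB97M-V/def2-TZVP//B3LYP-D3(BJ)/def2-SVP in the gas phase was 1.6 kcal/mol too high, which counts as a hit.

From where do you count? The two partners also form a complex, and that gives you a second zero. Counted from there, the calculation shows a barrier of 18.5 kcal/mol in electronic energy above the complex of the two partners at ωB97M-V/def2-TZVP//B3LYP-D3(BJ)/def2-SVP in the gas phase. How far apart do the two zeros lie with the method of the geometries? Counted from the complex of the two partners the barrier in electronic energy at B3LYP-D3(BJ)/def2-SVP in the gas phase is 6.2 kcal/mol higher than counted from the separated molecules. Keep basis-set superposition in mind: with a double-zeta basis, partners that sit close use each other's basis functions, so the complex and the saddle point both come out a few kcal/mol too low relative to the separated molecules.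

Next, change the method and keep the structures. Keeping the structures of the saddle point and of the minima on both sides as B3LYP-D3(BJ)/def2-SVP gave them, the barrier in electronic energy above the separated molecules in the gas phase is 8.7 kcal/mol at B3LYP-D3(BJ)/def2-SVP, 10.2 kcal/mol at M06-2X/6-31G(d), 7.8 kcal/mol at PBE0-D3(BJ)/def2-SVP, 14.1 kcal/mol at ωB97X-D/6-311+G(d,p) and 14.4 kcal/mol at ωB97M-V/def2-TZVP. Take the shifts one at a time. Set against B3LYP-D3(BJ)/def2-SVP, M06-2X/6-31G(d)//B3LYP-D3(BJ)/def2-SVP raises the barrier, counted from the separated molecules, by 1.5 kcal/mol, both in electronic energy in the gas phase. Set against B3LYP-D3(BJ)/def2-SVP, PBE0-D3(BJ)/def2-SVP//B3LYP-D3(BJ)/def2-SVP moves the barrier, counted from the separated molecules, by 0.9 kcal/mol, which counts as about the same, both in electronic energy in the gas phase. Set against B3LYP-D3(BJ)/def2-SVP, ωB97X-D/6-311+G(d,p)//B3LYP-D3(BJ)/def2-SVP raises the barrier, counted from the separated molecules, by 5.4 kcal/mol, both in electronic energy in the gas phase.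

What does a surrounding continuum do? Going from the gas phase to a conductor-like polarizable continuum model of toluene at B3LYP-D3(BJ)/def2-SVP, in electronic energy, raises the barrier, counted from the separated molecules, by 2.0 kcal/mol, and going from the gas phase to the SMD (solvation model based on density) continuum model of toluene at B3LYP-D3(BJ)/def2-SVP, in electronic energy, moves the barrier, counted from the separated molecules, by 0.4 kcal/mol, which counts as about the same. Going from the gas phase to a conductor-like polarizable continuum model of acetonitrile at B3LYP-D3(BJ)/def2-SVP, in electronic energy, raises the barrier, counted from the separated molecules, by 3.6 kcal/mol, and going from the gas phase to the SMD (solvation model based on density) continuum model of acetonitrile at B3LYP-D3(BJ)/def2-SVP, in electronic energy, raises the barrier, counted from the separated molecules, by 2.0 kcal/mol.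

Where does the step lead? The path closes with a reaction energy of -50.8 kcal/mol in electronic energy between the minima at the two ends of the path at ωB97M-V/def2-TZVP//B3LYP-D3(BJ)/def2-SVP in the gas phase. The method of the geometries gives a reaction energy of -48.7 kcal/mol in electronic energy between the minima at the two ends of the path at B3LYP-D3(BJ)/def2-SVP in the gas phase. The overall balance comes to a reaction energy of -64.1 kcal/mol in electronic energy between the separate, relaxed molecules of the two sides at ωB97M-V/def2-TZVP//B3LYP-D3(BJ)/def2-SVP in the gas phase. As for the driving force, the blind forecast of -46.0 kcal/mol for the reaction energy in electronic energy between the separate, relaxed molecules of the two sides at ωB97M-V/def2-TZVP//B3LYP-D3(BJ)/def2-SVP in the gas phase was 18.1 kcal/mol too high.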